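`COc1cccc([S@@:2](=O)[O:5][CH2:9][CH:6]=[CH2:3])c1>>COc1cccc([S:2](=O)([CH2:3][CH:6]=[CH2:9])=[O:5])c1`

`COC(=O)c1ccc([S@@:2](=O)[O:5][CH2:9][CH:6]=[CH2:3])cc1>>COC(=O)c1ccc([S:2](=O)([CH2:3][CH:6]=[CH2:9])=[O:5])cc1`

As drawn, from left to right, either reaction is a [2,3] rearrangement of an allyl sulfinate to an allyl sulfone.

The 3-methoxyphenyl member and the 4-(methoxycarbonyl)phenyl member share one reacting core. Each reactant is the allyl ester of an arenesulfinic acid: S2 carries the aryl ring, a terminal oxygen and O5, and O5 links S2 to the allyl chain. In that chain, C9 is the methylene carbon on O5, while C6 and C3 are joined by the double bond. S2 is drawn with a defined configuration in each reactant. In both members, C3-S2 forms and C9-O5 breaks in the same step. C3-C6 drops to a single bond, C6-C9 rises to a double bond, and O5-S2 rises to a double bond. At the transition state, the reacting atoms S2, O5, C9, C6 and C3 form a ring of five atoms. The one change is the substituent on the aryl ring attached to S2. The 3-methoxyphenyl member has a methoxy group meta to the ring carbon bonded to S2, and the 4-(methoxycarbonyl)phenyl member has a methyl ester group para to that carbon. That ring carbon stands next to S2, an atom that gains a bond, and each substituent sits further off on the ring. The products are allyl sulfones, with S2 bearing two oxygens, the aryl ring and the allyl chain. C3 is now the methylene carbon on sulfur, and C9 is the terminal alkene carbon.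

The zero of both barriers is the reactant at its lowest located minimum; the level B3LYP-D3(BJ)/def2-SVP and the gas phase apply to every barrier here; gaps of 1.0 kcal/mol or less are left uncalled; each structure is optimised at B3LYP-D3(BJ)/def2-SVP, and the harmonic frequencies are computed on it at the same level; a free energy here means 298.15 K and an ideal gas at 1 atm for every molecule.

The 3-methoxyphenyl member's barrier stands at 33.6 kcal/mol and the 4-(methoxycarbonyl)phenyl member's at 35.0 kcal/mol in electronic energy, a gap of 1.4 kcal/mol with the 3-methoxyphenyl member as the lower.

For the 3-methoxyphenyl member the barrier in free energy is 34.4 kcal/mol, for the 4-(methoxycarbonyl)phenyl member it is 35.1 kcal/mol: the two lie 0.7 kcal/mol apart, too close to call.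

The 3-methoxyphenyl member's barrier moves by +0.8 kcal/mol from electronic energy to free energy, the 4-(methoxycarbonyl)phenyl member's by +0.1 kcal/mol: the gap (the 4-(methoxycarbonyl)phenyl member's barrier less the 3-methoxyphenyl member's) goes from +1.4 kcal/mol to +0.7 kcal/mol and so moves by 0.7 kcal/mol.

Over 97 counted pairs, made of 65 reactions of this class, barriers move by 0.5 kcal/mol in the median, gaps by 0.7 kcal/mol, each taken without its sign; in eight of ten pairs the gap moves by 1.4 kcal/mol at most; where the gap is called in electronic energy, in 66 pairs, the order holds in free energy in 44, turns in none and is too close to call in 22; this pair is one of those counted.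

As for a further pair of this class, the gap in electronic energy carries over to free energy as it is, within 1.4 kcal/mol in eight cases of ten; the barriers themselves move no further in this class: 0.5 kcal/mol in the median against 0.7 kcal/mol; the 1.4 kcal/mol comes from the spread of the gaps' moves and says nothing of the error of the harmonic treatment.

Worked on this pair: a move of 0.7 kcal/mol, within the allowance of 1.4 kcal/mol; the pair's order, called in electronic energy, comes too close to call in free energy.

How often such an estimate holds was counted on some computed cases of the class; for further cases it may hold less often.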